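Which groups sit on or next to the reacting atoms, as drawn? The step as drawn is `CC(C)/[CH:7]=[S+:2]/[O-:4].Fc1ccccc1[CH:9]=[CH2:5]>>CC(C)[C@@H:7]1[S:2][O:4][C@H:9](c2ccccc2F)[CH2:5]1`. The step drawn here, read from left to right, is a 1,3-dipolar cycloaddition of a sulfine (a thiocarbonyl oxide) to an alkene.

Start with the sulfine, `CC(C)/[CH:7]=[S+:2]/[O-:4]`. C7 carries one hydrogen and an isopropyl group, whose branching carbon stands directly next to the reacting carbon, and C7 is double-bonded to S2. S2 has a positive formal charge and carries O4, which has a negative formal charge. Neither S2 nor O4 bears any further group.

What does the alkene bring? In `Fc1ccccc1[CH:9]=[CH2:5]`, C5 is a bare methylene end with two hydrogens. C9 carries one hydrogen and a benzene ring, and fluorine stands on the ring carbon adjacent to the one bonded to C9.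

Which atom meets which? Two bonds form: C7-C5 joins the carbon of the sulfine to the methylene end, and O4-C9 joins its oxygen to the carbon bearing the fluorinated ring.

What becomes of the double bonds? C7-S2 drops to a single bond, and C5-C9 drops to a single bond. S2 and O4 are joined by a single line on both sides of the arrow.

What is new in the product, `CC(C)[C@@H:7]1[S:2][O:4][C@H:9](c2ccccc2F)[CH2:5]1`? A saturated five-membered ring now holds S2, O4, C9, C5 and C7. The formal charges are gone. C7 now bears the isopropyl group as a stereocentre, and C9 the fluorinated ring as a second one, each drawn with a defined configuration.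

What shape does the passage take? The transition state is endo, and at that saddle point the reacting atoms form a ring of five atoms.

Barriers from the separated molecules, in electronic energy, in the gas phase, on geometries optimised at B3LYP-D3(BJ)/def2-SVP.

At B3LYP-D3(BJ)/def2-SVP this step's barrier is 3.8 kcal/mol, at B3LYP-D3(BJ)/def2-TZVP 11.8 kcal/mol: a move by +8.0 kcal/mol.

In its class, 423 steps computed alike, the same change comes to +9.3 kcal/mol in the median and to between +7.8 kcal/mol and +11.0 kcal/mol in eight of ten: this step lies inside that span.

A next step of this class computed alike: its barrier at B3LYP-D3(BJ)/def2-SVP plus the class's median, give or take 1.7 kcal/mol, is what to expect at B3LYP-D3(BJ)/def2-TZVP: it held in eight of ten or more of these steps.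

This step's own sum, 13.1 kcal/mol, misses its barrier at B3LYP-D3(BJ)/def2-TZVP by 1.3 kcal/mol: within the allowance.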